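The reaction as drawn is `O=C(C(F)(F)F)[C:8]#[N+:3][S-:5].C1C[C:1](=[O:9])C1>>O=C(C(F)(F)F)[C:8]1=[N:3][S:5][C:1]2(CCC2)[O:9]1`. In one molecule C8 is triple-bonded to N3, which carries a positive formal charge, and N3 is bonded to S5, which carries a negative one. A carbonyl group stands on C8, and its carbon bears a trifluoromethyl group. The other molecule is a ketone with a four-membered carbon ring. Its carbonyl group is C1 and O9, and C1 bears two methylene groups. Two bonds form, C8-O9 and S5-C1, and O9-C1 drops to a single bond. C8-N3, drawn triple on the left, is drawn double on the right.

The step drawn here, read from left to right, is a 1,3-dipolar cycloaddition of a nitrile sulfide to a carbonyl group.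

What has to be known before any number can be called the barrier of this step? Which kind of energy is meant, and counted from where? A starting convention is needed: unless something else is named, an energy here is an electronic energy at ωB97M-V/def2-TZVP on geometries from B3LYP-D3(BJ)/def2-SVP in the gas phase and a barrier is counted from the separated molecules. On that convention the step has a barrier of 8.0 kcal/mol above the separated molecules, in electronic energy at ωB97M-V/def2-TZVP//B3LYP-D3(BJ)/def2-SVP in the gas phase.

Is the bare electronic energy enough? Zero-point energy is the next thing to check, and with it the step has a barrier of 9.3 kcal/mol above the separated molecules, in electronic energy with zero-point energy at ωB97M-V/def2-TZVP//B3LYP-D3(BJ)/def2-SVP in the gas phase. Enthalpy brings a barrier of 8.6 kcal/mol above the separated molecules, in enthalpy at ωB97M-V/def2-TZVP//B3LYP-D3(BJ)/def2-SVP in the gas phase. What about free energy? Here the step shows a barrier of 23.8 kcal/mol above the separated molecules, in free energy (harmonic, 1 atm) at ωB97M-V/def2-TZVP//B3LYP-D3(BJ)/def2-SVP in the gas phase.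

That figure treats every vibration as harmonic, and a sceptic asks what the soft ones do. The treatment of low modes after Grimme gives each vibration an entropy between that of a harmonic oscillator and that of a free rotor, closer to the rotor the softer the vibration, while zero-point energy and enthalpy stay harmonic. With it the step has a barrier of 23.3 kcal/mol above the separated molecules, in free energy (low modes after Grimme, 1 atm) at ωB97M-V/def2-TZVP//B3LYP-D3(BJ)/def2-SVP in the gas phase.

The standard state is still open. Changing it, the harmonic treatment gives a barrier of 21.9 kcal/mol above the separated molecules, in free energy (harmonic, 1 M) at ωB97M-V/def2-TZVP//B3LYP-D3(BJ)/def2-SVP in the gas phase. The low-mode treatment gives a barrier of 21.4 kcal/mol above the separated molecules, in free energy (low modes after Grimme, 1 M) at ωB97M-V/def2-TZVP//B3LYP-D3(BJ)/def2-SVP in the gas phase.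

Each of these counts from the separated molecules. The two partners also form a complex at the reactant end of the path, and that minimum is a starting point of its own. What is the climb from there? Counted from the complex, the step has a barrier of 16.8 kcal/mol above the complex of the two partners, in electronic energy at ωB97M-V/def2-TZVP//B3LYP-D3(BJ)/def2-SVP in the gas phase. In free energy the same zero yields a barrier of 19.6 kcal/mol above the complex of the two partners, in free energy (harmonic, 1 M) at ωB97M-V/def2-TZVP//B3LYP-D3(BJ)/def2-SVP in the gas phase. With the low modes treated after Grimme, it yields a barrier of 18.5 kcal/mol above the complex of the two partners, in free energy (low modes after Grimme, 1 M) at ωB97M-V/def2-TZVP//B3LYP-D3(BJ)/def2-SVP in the gas phase.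

How far apart do the two zeros lie? Counted from the complex of the two partners the barrier in electronic energy at B3LYP-D3(BJ)/def2-SVP in the gas phase is 10.5 kcal/mol higher than counted from the separated molecules. Keep basis-set superposition in mind: with a double-zeta basis, partners that sit close use each other's basis functions, so the complex and the saddle point both come out a few kcal/mol too low relative to the separated molecules.

Where does the step lead?

The path shows a -19.9 kcal/mol reaction energy between the minima at the two ends of the path, in electronic energy at B3LYP-D3(BJ)/def2-SVP in the gas phase.

The step has a -31.5 kcal/mol reaction energy between the minima at the two ends of the path, in electronic energy at ωB97M-V/def2-TZVP//B3LYP-D3(BJ)/def2-SVP in the gas phase.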